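Student: Which bonds change when this ring and this alkyne react, and how does the energy run along the way?

Tutor: Start from the bonds that have to be made, and read them off the reaction as drawn, `C1C[N+:3]([O-:5])=[CH:4]C1.FC(F)[C:8]#[CH:7]>>FC(F)[C:8]1=[CH:7][O:5][N:3]2CCC[C@@H:4]21`: C4-C8 and O5-C7 are the two new ones. Now look at the left side. The five-membered ring holds N3 with a positive formal charge; N3 carries O5, which has a negative formal charge, and N3 has a double bond to C4. The other partner is a terminal alkyne: C7 bears the hydrogen, and C8 bears the difluoromethyl group. On the right side, N3 is neutral, C4-N3 drops to a single bond, and C8-C7 is drawn as a double bond where the left side has a triple bond. No bond breaks outright in the drawing: N3 keeps O5, and it keeps C4. The new ring on the right has five members, C4, C8, C7, O5 and N3, and it shares the C4-N3 edge with the old ring.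

As drawn, from left to right, this step is a 1,3-dipolar cycloaddition of a nitrone to an alkyne.

Two conventions come with the numbers. What follows is electronic energy at B3LYP-D3(BJ)/def2-SVP in the gas phase wherever nothing else is named, with each barrier counted from the complex of the two partners. In the same way, the bond orders are of Wiberg's kind, in the IAO basis.

Let us walk the path from the reactant end, with an eye on the pairs C4 and C8, and O5 and C7. 2% into the stretch of the path in which the bonds change, the electronic energy at B3LYP-D3(BJ)/def2-SVP in the gas phase stands at 3.8 kcal/mol above the complex of the two partners; C4-C8 is 2.68 Å long (bond order 0.06), O5-C7 is 2.44 Å long (0.09).

How high is the barrier on this path? The climb comes out as a barrier of 11.2 kcal/mol above the complex of the two partners, in electronic energy at B3LYP-D3(BJ)/def2-SVP in the gas phase, with a barrier of 14.0 kcal/mol above the complex of the two partners, in electronic energy at ωB97M-V/def2-TZVP//B3LYP-D3(BJ)/def2-SVP in the gas phase right beside it.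

Where on the path does the transition state lie? 40% of the stretch of the path in which the bonds change lies before the transition state.

And how far have the two new bonds come at that point? At the transition state the two forming bonds stand, on average, at 31% of their change in bond order; under 40% counts as early and over 60% as late, so it is early; the per cent of the stretch measures something else, the place on the way.

Which of C4-C8 and O5-C7 has come further there? C4-C8 and O5-C7 are about equally far along at the transition state.

Now the order of events: do C4-C8 and O5-C7 change together, or one after the other? Along the path C4-C8 and O5-C7 change together.

Where does each of them reach the middle of its change? C4-C8 reaches half of its change at 54% of the stretch of the path in which the bonds change, and O5-C7 reaches half of its change at 56% of that stretch. Along the path the bonds change in one stage.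

Come back now to the atoms C4, C8, O5 and C7. 97% into the stretch of the path in which the bonds change, the electronic energy at B3LYP-D3(BJ)/def2-SVP in the gas phase stands at 36.0 kcal/mol below the complex of the two partners; C4-C8 is 1.60 Å long (bond order 0.93), O5-C7 is 1.41 Å long (1.04).

From the point at 97% of that stretch the energy has 10.5 kcal/mol yet to fall to the minimum at the product end of the path. For the step as a whole, the calculation finds a reaction energy of -46.5 kcal/mol between the minima at the two ends of the path, in electronic energy at B3LYP-D3(BJ)/def2-SVP in the gas phase.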